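Let us put on the board what the forecaster saw: `C[C:7](=O)[CH:2](C)C.N[N:5]=[CH2:4]>>C[C:7](=O)[N:5](N)[CH2:4][CH:2](C)C`. The forecaster pictured a group transfer inside a kite of four atoms. Before we follow that thought, we name the molecules: partner A is `C[C:7](=O)[CH:2](C)C`, which bears C2 and C7, and partner B is `[CH2:4]=[N:5]N`, which bears C4 and N5. Now we read the drawing. C2 carries two methyl groups and is bonded to the carbonyl carbon C7. C4 is a methylene end, double-bonded to N5, and N5 bears an amino group. C2-C7 breaks, C2-C4 forms, C7-N5 forms, and C4-N5 drops to a single bond, so two bonds form and one breaks.

What height and what shape might a person guess from this alone? The forecaster argued that this cyclic arrangement should offer no orbital pathway for every bond to change smoothly at once. It expected the step to be intrinsically costly for that reason. The forecaster judged C2 to be a poor leaving fragment. It reasoned that the two methyl groups on C2 should lower the cost a little. The forecaster assumed that the carbonyl oxygen would accept electron density as N5 added to C7. It reasoned that the amino group should make N5 a better nucleophile. The forecaster concluded that breaking a carbon-carbon single bond inside a four-membered ring should still fix the height of the barrier.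

The shape of the transition state came next in that reasoning. The forecaster reasoned that an amide should be much more stable than the two starting molecules. It expected this to pull the transition state toward a balanced geometry at the middle of the path. The forecaster argued that N5 should add readily to the electrophilic carbon C7. It expected C2 to stay mostly attached to C7 at that point. The forecaster expected C7-N5 to be further along than C2-C4 at the transition state.

We turn to the calculation, and we start with the kind of path. The path runs in one stage, and the transition state carries a single imaginary frequency of 771i cm-1. At the transition state the reacting atoms form a ring of four atoms. We can ask how the motion over the barrier is shared out among the bonds. C2-C4 makes up 17% of the stretching of the three forming and breaking bonds in the imaginary mode, C7-N5 makes up 45% of the stretching of the three forming and breaking bonds in the imaginary mode, and C2-C7 makes up 37% of the stretching of the three forming and breaking bonds in the imaginary mode.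

Now the distances, one bond at a time. The new carbon-carbon bond ends at C2-C4 at 1.54 Å at the product end of the path, and the optimised structure has C2-C4 at 2.32 Å at the transition state. The forecast of 2.15 Å for C2-C4 came out 0.17 Å too short. For the new carbon-nitrogen bond the product holds C7-N5 at 1.38 Å at the product end of the path, and the optimised structure has C7-N5 at 1.81 Å at the transition state. The forecast of 1.95 Å for C7-N5 came out 0.14 Å too long, which counts as a hit. The bond that breaks starts from C2-C7 at 1.53 Å at the reactant end of the path and stands at C2-C7 at 2.10 Å at the transition state.

Distances alone leave us wanting a common measure for all these bonds, so we add one: the bond orders are of Wiberg's kind, in the IAO basis and the charges are IAO charges, at B3LYP-D3(BJ)/def2-SVP. The bond order of C2-C4 at the transition state, 0.26, is smaller than that of C7-N5, 0.48. The bond that breaks keeps a bond order of 0.41 for C2-C7 at the transition state, and the old double bond keeps a bond order of 1.36 for C4-N5. Expressed as progress, C2-C4 has made 27% of its change in bond order, C7-N5 has made 40% of its change in bond order, and C2-C7 has made 58% of its change in bond order. The forecaster expected C2 to stay mostly attached to C7, but that bond has broken further than forecast. C2-C7 is further along than C2-C4 at the transition state. On average the three forming and breaking bonds stand at 41% of their change in bond order at the transition state. The blind forecast that the transition state would be central holds: the transition state is central.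

What about the electrons? We look at the frontier orbitals of the separated partners. The gap from the HOMO of partner A to the LUMO of partner B at B3LYP-D3(BJ)/def2-SVP, 6.9 eV, is larger than the gap from the HOMO of partner B to the LUMO of partner A at B3LYP-D3(BJ)/def2-SVP, 5.8 eV. Which way does charge travel between the two partners on the way up? Partner B has given up 0.10 e of charge at the transition state, and partner A has taken up 0.10 e of charge at the transition state. On the methylene carbon we set -0.22 e on C4 at the reactant end of the path beside -0.02 e on C4 at the transition state. On the carbon that migrates we set -0.13 e on C2 at the reactant end of the path beside -0.20 e on C2 at the transition state.

That leaves the height of the climb, the last thing on our board. Energies are given in electronic energy at ωB97M-V/def2-TZVP//B3LYP-D3(BJ)/def2-SVP in the gas phase, unless something else is named, and a barrier is counted from the separated molecules. The calculation gives a barrier of 73.0 kcal/mol in electronic energy above the separated molecules at ωB97M-V/def2-TZVP//B3LYP-D3(BJ)/def2-SVP in the gas phase. The blind forecast of 52.0 kcal/mol for the barrier in electronic energy above the separated molecules at ωB97M-V/def2-TZVP//B3LYP-D3(BJ)/def2-SVP in the gas phase came out 21.0 kcal/mol too low.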